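`CN(C)C(=O)c1ccc(-[c:7]2[n:2][n:3][n:8](C)[n:1]2)o1`

C7-N2 and N8-N3 are the bonds in question in `CN(C)C(=O)c1ccc(-[c:7]2[n:2][n:3][n:8](C)[n:1]2)o1>>CN(C)C(=O)c1ccc([C:7]#[N+:1][N-:8]C)o1.[N:2]#[N:3]`.

The step drawn here, read from left to right, is a loss of dinitrogen from a 2,5-disubstituted tetrazole to a nitrile imine.

What is the reactant? It is one molecule, `CN(C)C(=O)c1ccc(-[c:7]2[n:2][n:3][n:8](C)[n:1]2)o1`, built from two five-membered rings joined by a single carbon-carbon link. One ring is a furan, whose oxygen stands between two substituted carbons. One of these carbons carries the dimethylamide group through its carbonyl carbon; the other is bonded to C7. The second ring is the tetrazole. Going round from C7, it runs through N2, N3, N8 and N1 and back to C7. C7 is its one carbon, and four nitrogens complete it.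

What sits at the reacting atoms? C7 bears the furan ring as its one substituent. N8 bears a methyl group. N1, N2 and N3 carry no substituent. The way round the ring from C7 to N8 passes through N2 and N3 in one direction and through N1 in the other.

Which bonds change? C7-N2 and N8-N3 break, and N2 and N3 leave the ring as one unit, still bonded to each other. No bond forms between atoms that were unbonded: each bond of the products joins atoms that are already neighbours in the ring.

What is new in the products? There are two molecules. In dinitrogen, `[N:2]#[N:3]`, N3-N2 is drawn as a triple bond. The other product, `C[N-:8][N+:1]#[C:7]c1ccc(C(=O)N(C)C)o1`, is open at the former ring: C7-N1 is drawn as a triple bond, N1 bears a formal positive charge, and N8 bears a formal negative charge beside its methyl group. The furan ring and the dimethylamide group are drawn as before.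

On geometries from B3LYP-D3(BJ)/def2-SVP throughout: electronic energies in the gas phase, with barriers from the minimum at the reactant end of the path. -3.6 kcal/mol: by so much this step's barrier moves from B3LYP-D3(BJ)/def2-SVP, 44.0 kcal/mol, to B3LYP-D3(BJ)/def2-TZVP, 40.4 kcal/mol. Over 59 steps of the class, computed alike, that change has a median of -3.4 kcal/mol; its middle eight tenths run from -3.7 kcal/mol to -3.3 kcal/mol: this step lies inside that span. In eight of ten or more of these steps the class's median, added to the barrier at B3LYP-D3(BJ)/def2-SVP, gave the barrier at B3LYP-D3(BJ)/def2-TZVP to within 0.3 kcal/mol: on a next step of the class computed alike allow for that much. For this step the sum is 40.6 kcal/mol and the barrier at B3LYP-D3(BJ)/def2-TZVP 40.4 kcal/mol: 0.2 kcal/mol apart, within the allowance; without the median added the miss is 3.6 kcal/mol; this step is one of the 59 steps counted.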